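Start with what sits on the reacting atoms. The first molecule, `CC(=O)[CH:6]=[N+:7]=[N-:5]`, is a chain of three reacting atoms: the carbon C6, the central nitrogen N7 with a formal positive charge, and the terminal nitrogen N5 with a formal negative charge. C6 carries one hydrogen and an acetyl group. The second molecule, `CS[C:9](C)=[CH2:4]`, is an alkene. Its end C4 is a plain methylene group, while C9 carries both a methyl group and a methylthio group through sulfur.

The product `CS[C@@:9]1(C)[N:5]=[N:7][C@@H:6](C(C)=O)[CH2:4]1` is a ring of five atoms as drawn. Two new bonds close it. C6-C4 forms between the acetyl-bearing carbon and the methylene end. N5-C9 forms between the terminal nitrogen and the carbon that holds sulfur and methyl. C4-C9 drops to a single bond, and C6-N7 drops to a single bond as well. The two formal charges are gone in the product, and both C6 and C9 have become stereocentres.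

At the saddle point the reacting atoms C6, N7, N5, C9 and C4 form a ring of five atoms, and the acetyl carbonyl group lies s-trans to the reacting C6-N7 double bond. The saddle point and the minima on both sides of it were optimised at B3LYP-D3(BJ)/def2-SVP, and every other level named below is a single point on those geometries.

A synthetic chemist who picks a barrier out of a paper wants to know what that number hangs on. How high is the climb for this step? How does the number differ when the same structures are evaluated at the other levels? For the bookkeeping, the level is B3LYP-D3(BJ)/def2-SVP in the gas phase and the energies are given in electronic energy, unless something else is named; a barrier is counted from the separated molecules.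

The shifts come before the barriers, beginning with the two levels that share the name of the geometry's own. The calculation finds that going from B3LYP-D3(BJ)/def2-SVP to B3LYP/6-31G(d)//B3LYP-D3(BJ)/def2-SVP, in electronic energy in the gas phase, raises the barrier, counted from the separated molecules, by 8.6 kcal/mol. With the correction term kept in the name, going from B3LYP-D3(BJ)/def2-SVP to B3LYP-D3(BJ)/6-31G(d)//B3LYP-D3(BJ)/def2-SVP, in electronic energy in the gas phase, moves the barrier, counted from the separated molecules, by 0.7 kcal/mol, which counts as about the same. For the remaining level, going from B3LYP-D3(BJ)/def2-SVP to ωB97X-D/def2-SVP//B3LYP-D3(BJ)/def2-SVP, in electronic energy in the gas phase, raises the barrier, counted from the separated molecules, by 3.6 kcal/mol.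

Now the barriers themselves. Set side by side for this one saddle point, the barrier in electronic energy above the separated molecules in the gas phase, always with the saddle point and the minima on both sides as optimised at B3LYP-D3(BJ)/def2-SVP, comes to 13.2 kcal/mol at B3LYP-D3(BJ)/def2-SVP, 21.8 kcal/mol at B3LYP/6-31G(d), 12.5 kcal/mol at B3LYP-D3(BJ)/6-31G(d) and 16.8 kcal/mol at ωB97X-D/def2-SVP.

What does the ring closure return once both bonds are made? The geometry's own level has a reaction energy in electronic energy between the separate, relaxed molecules of the two sides at B3LYP-D3(BJ)/def2-SVP in the gas phase that comes to -29.1 kcal/mol. The single points yield a reaction energy in electronic energy between the separate, relaxed molecules of the two sides at B3LYP/6-31G(d)//B3LYP-D3(BJ)/def2-SVP in the gas phase that comes to -23.6 kcal/mol. Next comes a reaction energy in electronic energy between the separate, relaxed molecules of the two sides at B3LYP-D3(BJ)/6-31G(d)//B3LYP-D3(BJ)/def2-SVP in the gas phase that comes to -32.1 kcal/mol. The remaining level has a reaction energy in electronic energy between the separate, relaxed molecules of the two sides at ωB97X-D/def2-SVP//B3LYP-D3(BJ)/def2-SVP in the gas phase that comes to -36.0 kcal/mol.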